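In `C[N:6](Cc1ccccc1)[C@@H]1CC[C@@H](c2c[nH]c3ccc(C#N)cc23)C1.C[CH2:1][Br:9]>>C[N@@+:6](Cc1ccccc1)([C@@H]1CC[C@@H](c2c[nH]c3ccc(C#N)cc23)C1)[CH2:1]C.[Br-:9]`, N6 carries three groups: a methyl group, a benzyl group and a carbon ring. That ring has five members and bears an indole with a cyano group on its benzene part. C1, the other reacting atom, carries a methyl group, two hydrogens and Br9.

The step is a halide displacement at carbon by a tertiary amine. N6-C1 forms and C1-Br9 breaks. In the product N6 bears four carbon groups and a positive formal charge, and Br9 is a bromide ion.

How high is the barrier of this step? Which kind of energy stands behind the number, and from which zero is it counted? The answer begins with a convention: barriers start from the separate molecules, in gas-phase electronic energy, if nothing else is said. Both geometries and energies rest on OrbMol v2 (a neural network potential). The calculation finds for this step a barrier that comes to 22.9 kcal/mol in electronic energy above the separated molecules. A single starting conformer lies behind the barrier.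

What becomes of that number when the bare electronic energy gives way to free energy? The treatment of low modes after Grimme gives each vibration an entropy between that of a harmonic oscillator and that of a free rotor, closer to the rotor the softer the vibration, while zero-point energy and enthalpy stay harmonic. Taken as free energy, this step has a barrier that comes to 38.4 kcal/mol in free energy (298 K and 1 atm, low modes after Grimme) above the separate molecules. On the scale of free energy, the barrier from the separated molecules is 15.5 kcal/mol higher than in electronic energy.

From where is the barrier counted? Two partners offer two zeros: the molecules apart, and the pair that they form. Back in electronic energy, the second zero gives a barrier that comes to 27.2 kcal/mol in electronic energy above the partners' complex. The electronic barrier is 4.3 kcal/mol higher from the complex of both partners than from the separated molecules. In free energy, the second zero gives a barrier that comes to 29.8 kcal/mol in free energy above the complex of both partners. The potential imitates ωB97M-V with def2-TZVPD.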